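The isopropyl member as drawn: `CC(C)[N-:1]/[N+:2](C)=[N:5]/C.FC(F)(F)[C:7]#[CH:9]>>CC(C)[N:1]1[N:2](C)[N:5](C)[C:7](C(F)(F)F)=[CH:9]1`. The phenyl member as drawn: `C/[N:5]=[N+:2](\C)[N-:1]c1ccccc1.FC(F)(F)[C:7]#[CH:9]>>C[N:5]1[N:2](C)[N:1](c2ccccc2)[CH:9]=[C:7]1C(F)(F)F`. The pair shown is made of two reactions of a single class: each time, from left to right as drawn, a 1,3-dipolar cycloaddition of an azimine to an alkyne.

One thing differs between the two drawings: the group on N1 is isopropyl in the isopropyl member and phenyl in the phenyl member. Isopropyl is attached through its central carbon, phenyl through a ring carbon. The rest of these notes goes for both members. The left-hand side has two separate molecules. One is the azimine, an open chain of three nitrogens, N1, N2 and N5, with a methyl group on N2 and another on N5. N1 carries a formal negative charge, N2 a formal positive charge, and N5-N2 is drawn as a double bond. The other is the alkyne: C7-C9 is the triple bond, with a trifluoromethyl group on C7 and a hydrogen on C9. The right-hand side has one neutral molecule, a five-membered ring of N1, N2, N5, C7 and C9. Two new bonds close that ring: N5-C7 forms and N1-C9 forms. No bond is gone outright. N5-N2 drops to a single bond, C7-C9 is a double bond on the right-hand side, and both formal charges are gone. The changed group sits on N1 on each side, directly on an atom whose bonds change: on the left-hand side N1 is the negatively charged end of the chain, on the right-hand side a ring atom between N2 and C9.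

For both members the reaction energy is taken between the separate, relaxed molecules of the two sides, right-hand side less left-hand side; the structures of reactants and products were optimised once, at B3LYP-D3(BJ)/def2-SVP, and both levels use them; the four reaction energies are electronic energies, computed for the gas phase; lower means further towards the negative; at 1.0 kcal/mol or less apart, two reaction energies are too close to call. The isopropyl member has a reaction energy of -63.9 kcal/mol at B3LYP-D3(BJ)/def2-SVP, the phenyl member one of -63.7 kcal/mol; with a difference of 0.2 kcal/mol no lower member is named. At ωB97M-V/def2-TZVP the reaction energy of the isopropyl member is -62.5 kcal/mol and that of the phenyl member -64.0 kcal/mol: the phenyl member is lower in reaction energy by 1.5 kcal/mol. Subtracting the isopropyl member's reaction energy from the phenyl member's gives the energy of a formal exchange: the phenyl member's reaction forwards, the isopropyl member's backwards. Putting ωB97M-V/def2-TZVP in place of B3LYP-D3(BJ)/def2-SVP shifts the isopropyl member's reaction energy by +1.4 kcal/mol and the phenyl member's by -0.3 kcal/mol; the difference between the two changes by 1.7 kcal/mol, from +0.2 kcal/mol to -1.5 kcal/mol. Within the class (570 counted pairs from 377 reactions), one reaction energy shifts by 1.6 kcal/mol and a pair's difference by 1.1 kcal/mol (median sizes); in eight pairs out of ten the difference changes by 2.0 kcal/mol at most; for the 447 pairs that can be ranked at B3LYP-D3(BJ)/def2-SVP, the ranking at ωB97M-V/def2-TZVP is the same in 417, reversed in 1 and too close to call in 29; this pair is one of the pairs counted for the class. For a pair of the class that was not counted, take the difference as it stands at B3LYP-D3(BJ)/def2-SVP and use that value at ωB97M-V/def2-TZVP: eight pairs out of ten stay within 2.0 kcal/mol; of the 447 ranked pairs the ranking survives in 417; one reaction energy alone shifts by 1.6 kcal/mol in the median, more than the 1.1 kcal/mol of a difference but short of double; the 2.0 kcal/mol reflects how the differences scatter, not how accurate either level is. The rule, applied to this pair, misses by 1.7 kcal/mol, within the 2.0 kcal/mol allowed; no ranking can be given at B3LYP-D3(BJ)/def2-SVP; at ωB97M-V/def2-TZVP the phenyl member is the lower.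

How often such an estimate holds was counted on some computed cases of the class; for further cases it may hold less often.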